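The bonds that have to be made and broken stand in the reaction as drawn, `[BH3-:3][NH3+:8].COC[C:7](C)=[O:1]>>[BH2:3][NH2:8].COC[C@@H:7](C)[OH:1]`: H8-O1 forms, H3-C7 forms, H8-N8 breaks and B3-H3 breaks. As drawn, from left to right, this step is a transfer of two hydrogens from an amine borane to a carbonyl group. One partner is the amine borane `[BH3-:3][NH3+:8]`. In it B3 carries three hydrogens, H3 among them, and N8 carries three hydrogens, H8 among them. As drawn, B3 bears a formal negative charge and N8 a formal positive charge, and a single line joins the two atoms. The other partner is the ketone methoxyacetone, `COC[C:7](C)=[O:1]`. Its carbonyl carbon C7 is joined to O1 by a double bond and carries a methyl group and a methoxymethyl group, whose ether oxygen stands one carbon removed from C7. O1 bears neither hydrogen nor formal charge, and neither reactant holds a ring. The hydrogen taken from boron ends on carbon, and the hydrogen taken from nitrogen ends on oxygen. In the same step C7-O1 drops to a single bond. The products are the aminoborane `[BH2:3][NH2:8]` and the secondary alcohol `COC[C@@H:7](C)[OH:1]`. In the aminoborane, B3 and N8 each bear two hydrogens, the formal charges are gone, and a single line still joins the two atoms. In the alcohol, C7 now bears the former H3, O1, the methyl group and the methoxymethyl group, four different substituents, and the drawn structure specifies one configuration at this new stereocentre; O1 is now a hydroxyl oxygen bearing the former H8. The geometries come from B3LYP-D3(BJ)/def2-SVP; the barriers, electronic energies in the gas phase, count from the complex of the two partners. The two molecules first bind to a complex that lies 13.2 kcal/mol below them at B3LYP-D3(BJ)/def2-SVP; from the separated molecules the saddle point stands at 0.4 kcal/mol: the barriers here count from the complex, where the climb starts. Keep basis-set superposition in mind: with a double-zeta basis, partners that sit close use each other's basis functions, so the complex and the saddle point both come out a few kcal/mol too low relative to the separated molecules. At B3LYP-D3(BJ)/def2-SVP this step's barrier is 13.6 kcal/mol, at B3LYP-D3(BJ)/def2-TZVP 14.7 kcal/mol: a move by +1.1 kcal/mol. The class's own record, 155 steps computed alike: a median move of +1.4 kcal/mol, eight of ten from +0.7 kcal/mol to +1.9 kcal/mol: this step lies inside that span. In eight of ten or more of these steps the class's median, added to the barrier at B3LYP-D3(BJ)/def2-SVP, gave the barrier at B3LYP-D3(BJ)/def2-TZVP to within 0.7 kcal/mol: on a next step of the class computed alike allow for that much. For this step too the sum came within the allowance: 15.0 kcal/mol, 0.3 kcal/mol from its barrier at B3LYP-D3(BJ)/def2-TZVP; taken as it is, the barrier at B3LYP-D3(BJ)/def2-SVP misses that at B3LYP-D3(BJ)/def2-TZVP by 1.1 kcal/mol; this step is itself among the 155 steps counted.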